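Which bonds between labelled atoms have to be made and broken in `CC(=O)c1ccc([C:6]2=[C:4](Cl)[CH2:3][O:5][C:9](=O)[CH2:8]2)cc1>>CC(=O)c1ccc([C:6]([C:4](Cl)=[CH2:3])=[CH2:8])cc1.O=[C:9]=[O:5]`?

As drawn, from left to right, this step is a retro-hetero-Diels-Alder loss of carbon dioxide from a 3,6-dihydro-2-pyranone to a diene.

Two bonds break, C8-C9 and C3-O5, and both lie in the ring of the reactant. No bond forms between atoms that stand apart as drawn. The other changes are changes of order among bonds already present: C8-C6 rises to a double bond, C4-C3 rises to a double bond, O5-C9 rises to a double bond, and C6-C4 drops to a single bond.

What does the ring hold as drawn? It has six atoms: C6, C4, C3, O5, C9 and C8, in that sequence around the ring. C6 and C4 share the one carbon-carbon double bond of the ring. O5 links C3 to C9, and C9 is the carbonyl carbon of the cyclic ester, with its second oxygen outside the ring.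

What sits at the reacting atoms? C4 bears chlorine. C6 bears a phenyl ring, and that ring carries an acetyl group para to C6. C3 and C8 are methylene carbons, each with two hydrogens. No bond of the phenyl ring or the acetyl group stands among those that change.

What is new on the product side? The ring is gone, and two molecules stand in its place. C9 and O5 leave as carbon dioxide, with C9 now doubly bonded to both oxygens. The diene is an open chain with methylene ends at C3 and C8, the chlorine on C4 and the acetylphenyl group on C6.

On geometries from B3LYP-D3(BJ)/def2-SVP throughout: electronic energies in the gas phase, with barriers from the reactant at its lowest located minimum.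

The barrier of this step: 43.0 kcal/mol at B3LYP-D3(BJ)/def2-SVP; 39.7 kcal/mol at B3LYP-D3(BJ)/def2-TZVP; the move, -3.3 kcal/mol.

In its class, 476 steps computed alike, the same change comes to -2.9 kcal/mol in the median and to between -3.5 kcal/mol and -2.3 kcal/mol in eight of ten: this step lies inside that span.

What to allow for on a next step of this class computed alike: 0.6 kcal/mol around the barrier at B3LYP-D3(BJ)/def2-SVP with the class's median added, as in eight of ten or more of these steps.

On this step itself 43.0 kcal/mol with the median added gives 40.1 kcal/mol, 0.4 kcal/mol from the 39.7 kcal/mol at B3LYP-D3(BJ)/def2-TZVP: within that allowance.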